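In `C/[C:4](O)=[C:7](/N)[CH:5]=[O:2]` the carbon-carbon double bond joins C4, which carries a methyl group and a hydroxyl group, to C7, which carries an amino group and the formyl carbon C5; C5 bears one hydrogen and is double-bonded to the formyl oxygen O2. The reaction as drawn is `C/[C:4](O)=[C:7](/N)[CH:5]=[O:2]>>C[C@@:4]1(O)[O:2][CH:5]=[C:7]1N`. In this step a carbon-oxygen bond forms, a carbon-carbon single bond becomes a double bond, a carbon-carbon double bond becomes a single bond and a carbon-oxygen double bond becomes a single bond; the steps of its class, steps that start from one molecule, taken from a public data set and computed anew, all share this pattern of bonds between the same elements. Of a structure only the changing bonds, and which of them have an atom in common, decide on membership; 9 non-hydrogen atoms is the largest member's size. The reactant is an open chain that combines an enol, an enamine and an aldehyde in one molecule, and the four atoms C4, C7, C5 and O2 are those that react. The aldehyde oxygen O2 becomes bonded to C4, the alkene carbon that does not carry the formyl group, as C4-O2 forms. C4-C7 drops to a single bond, C7-C5 rises to a double bond and C5-O2 drops to a single bond. The product `C[C@@:4]1(O)[O:2][CH:5]=[C:7]1N` is an oxete, and what is new in it is a four-membered ring of three carbons and one oxygen. C4 now bears the methyl group, the hydroxyl group, the ring oxygen O2 and C7, four different neighbours that make it a stereocentre as drawn; O2 links C4 to C5 as a ring ether oxygen; C5 and C7 are the two alkene carbons of the ring, bearing a hydrogen and the amino group. Counted from the minimum at the reactant end of the path: electronic energies, gas phase, geometries from B3LYP-D3(BJ)/def2-SVP throughout. From M06-2X/def2-TZVP to ωB97M-V/def2-TZVP this step's barrier goes from 45.9 kcal/mol to 43.0 kcal/mol: by -2.9 kcal/mol. Of its class 123 steps are computed alike: for them that move has a median of -2.5 kcal/mol, and eight of ten lie between -3.0 kcal/mol and -2.0 kcal/mol: this step lies inside that span. For a next step computed alike expect the barrier at ωB97M-V/def2-TZVP within 0.5 kcal/mol of its barrier at M06-2X/def2-TZVP plus the class's median: of the steps counted, eight of ten or more bear that out. Left as it stands, this step's 45.9 kcal/mol at M06-2X/def2-TZVP lies 2.9 kcal/mol from its barrier at ωB97M-V/def2-TZVP; adding the median gives 43.4 kcal/mol and leaves 0.4 kcal/mol: within the allowance. The 123 steps counted include this step.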